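`CO[B:2](OC)[C@H:3]1[CH:1]=[CH:5][CH:9]=[C:7]1c1ccncc1>>CO[B:2](OC)[C@@:7]1(c2ccncc2)[CH:3]=[CH:1][CH:5]=[CH:9]1`

`CO[B:2](OC)[C@@H:3]1[CH:1]=[CH:5][CH:9]=[C:7]1C#N>>CO[B:2](OC)[C@:7]1(C#N)[CH:3]=[CH:1][CH:5]=[CH:9]1`

Each of the two reactions drawn here, read from left to right, is a [1,5]-sigmatropic shift of a boryl group around a cyclopentadiene ring.

In both reactions the same ring and the same boryl group take part. Each reactant is a cyclopentadiene, a five-membered carbon ring with two double bonds, and its one saturated ring carbon carries a hydrogen and a dimethoxyboryl group. That carbon is C3, and the boron attached to it is B2, which also bears two methoxy groups. Around the ring, C3 is bonded to C1 and to C7, C1 is double-bonded to C5, C5 is singly bonded to C9, and C9 is double-bonded to C7. C3 and C7 are therefore neighbours in the ring.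

In the 4-pyridyl member and the cyano member alike, the B2-C7 bond forms and the B2-C3 bond breaks. In the same step, C3-C1 and C9-C5 each rise to a double bond, while C7-C9 and C5-C1 each drop to a single bond.

The one group that differs stands on C7, the atom that gains the bond to boron. In the 4-pyridyl member it is a pyridine ring joined through the carbon opposite its nitrogen; in the cyano member it is a carbon triple-bonded to nitrogen and joined through that carbon.

Each product is again a cyclopentadiene, with C7 as its saturated ring carbon, carrying both B2 and the group.

At 1.0 kcal/mol or less a gap counts as too close to call; the two barriers have the same kind of zero: the reactant at its lowest located minimum; the geometries come from the gas phase for both media; all barriers here are electronic energies from one level, B3LYP-D3(BJ)/def2-SVP.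

In the gas phase the barrier is 21.9 kcal/mol for the 4-pyridyl member and 18.9 kcal/mol for the cyano member; between the two lies a gap of 3.0 kcal/mol, the cyano member being the lower.

In a conductor-like polarizable continuum model of toluene, the 4-pyridyl member has a barrier of 21.5 kcal/mol and the cyano member one of 18.5 kcal/mol: the two lie 3.0 kcal/mol apart, and the cyano member has the lower barrier.

The change from the gas phase to the conductor-like model of toluene moves the 4-pyridyl member's barrier by -0.4 kcal/mol and the cyano member's by -0.4 kcal/mol: taken as the cyano member's barrier less the 4-pyridyl member's, the gap is -3.0 kcal/mol before the change and after, the same to the tenth.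

For the 71 pairs counted in this class, which 53 reactions make up, the median size of a barrier's move is 0.1 kcal/mol, that of a gap's move 0.1 kcal/mol; 0.4 kcal/mol or less is the move of eight gaps in ten; counted over the 45 pairs whose gap is called in the gas phase: the same order in the conductor-like model of toluene in 42, the other order in none, too close to call in 3; this pair is one of those counted.

If a further pair of this class is in question, the estimate of the gap in the conductor-like model of toluene is the gap in the gas phase, to within 0.4 kcal/mol in eight cases of ten; a barrier's own median move, 0.1 kcal/mol, does not exceed a gap's 0.1 kcal/mol; these numbers leave aside how near the continuum model comes to the truth.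

Here the gap moves by 0.0 kcal/mol, which is within the allowance of 0.4 kcal/mol; the cyano member has the lower barrier in the gas phase and in the conductor-like model of toluene alike: the order holds.

How often such an estimate holds was counted on some computed cases of the class; for further cases it may hold less often.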